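`CC[B:2](CC)[C@@H:5]1[CH:9]=[CH:8][CH:3]=[C:1]1C#N`

The bonds to be made and broken are B2-C1 and B2-C5, in the reaction `CC[B:2](CC)[C@@H:5]1[CH:9]=[CH:8][CH:3]=[C:1]1C#N>>CC[B:2](CC)[C:1]1(C#N)[CH:5]=[CH:9][CH:8]=[CH:3]1`. B2-C1 forms and B2-C5 breaks.

What does that do to the ring? The ring holds five carbons: C1, C3, C8, C9 and C5. On the left, the boron atom B2, with its two ethyl groups, stands on C5, which also carries a hydrogen, while the neighbouring C1 carries the cyano group. On the right, C1 carries both the boron atom and the cyano group, and C5 keeps its hydrogen. The double bonds of the ring change places as well. C1-C3 drops to a single bond, and C8-C9 drops to a single bond. C5-C9 rises to a double bond, and C3-C8 rises to a double bond.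

The step drawn here, read from left to right, is a [1,5]-sigmatropic shift of a boryl group around a cyclopentadiene ring.

Which structures do the energies belong to? The saddle point and the minima on both sides were optimised at B3LYP-D3(BJ)/def2-SVP, and every other level here is a single point on those structures. Three questions stay open. How high is the barrier at the level that located the structures? What does each of the other levels give? How far does each of those numbers stand from the starting one?

Unless the sentence names something else, read every energy as electronic energy at B3LYP-D3(BJ)/def2-SVP in the gas phase and every barrier as measured from the reactant at its lowest located minimum.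

Now the height of the barrier. For the level that located the structures, the calculation finds a 9.1 kcal/mol barrier at B3LYP-D3(BJ)/def2-SVP in the gas phase, in electronic energy, above the reactant at its lowest located minimum. Keeping that functional and changing the basis set yields an 8.9 kcal/mol barrier at B3LYP-D3(BJ)/6-31G(d)//B3LYP-D3(BJ)/def2-SVP in the gas phase, in electronic energy, above the reactant at its lowest located minimum. A second functional on the starting basis set brings an 8.2 kcal/mol barrier at ωB97X-D/def2-SVP//B3LYP-D3(BJ)/def2-SVP in the gas phase, in electronic energy, above the reactant at its lowest located minimum. With a further basis set, that second functional gives an 8.7 kcal/mol barrier at ωB97X-D/def2-TZVP//B3LYP-D3(BJ)/def2-SVP in the gas phase, in electronic energy, above the reactant at its lowest located minimum. A third functional on the starting basis set gives a 6.5 kcal/mol barrier at PBE0-D3(BJ)/def2-SVP//B3LYP-D3(BJ)/def2-SVP in the gas phase, in electronic energy, above the reactant at its lowest located minimum. A fourth functional, with a basis set of its own, comes to a 6.5 kcal/mol barrier at M06-2X/6-311+G(d,p)//B3LYP-D3(BJ)/def2-SVP in the gas phase, in electronic energy, above the reactant at its lowest located minimum.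

What separates the two ends of the step, level by level? The starting functional has a 6.8 kcal/mol reaction energy at B3LYP-D3(BJ)/def2-SVP in the gas phase, in electronic energy, between the reactant and the product, each at its lowest located minimum, and beside it stands a 6.5 kcal/mol reaction energy at B3LYP-D3(BJ)/6-31G(d)//B3LYP-D3(BJ)/def2-SVP in the gas phase, in electronic energy, between the reactant and the product, each at its lowest located minimum. The second functional has a 6.1 kcal/mol reaction energy at ωB97X-D/def2-SVP//B3LYP-D3(BJ)/def2-SVP in the gas phase, in electronic energy, between the reactant and the product, each at its lowest located minimum, and beside it stands a 5.8 kcal/mol reaction energy at ωB97X-D/def2-TZVP//B3LYP-D3(BJ)/def2-SVP in the gas phase, in electronic energy, between the reactant and the product, each at its lowest located minimum. The remaining two levels give a 6.6 kcal/mol reaction energy at PBE0-D3(BJ)/def2-SVP//B3LYP-D3(BJ)/def2-SVP in the gas phase, in electronic energy, between the reactant and the product, each at its lowest located minimum and a 4.5 kcal/mol reaction energy at M06-2X/6-311+G(d,p)//B3LYP-D3(BJ)/def2-SVP in the gas phase, in electronic energy, between the reactant and the product, each at its lowest located minimum.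

That leaves the distance of each barrier from the starting number, taken in the same order of levels. For the changed basis set, set against B3LYP-D3(BJ)/def2-SVP, B3LYP-D3(BJ)/6-31G(d)//B3LYP-D3(BJ)/def2-SVP moves the barrier, counted from the reactant at its lowest located minimum, by 0.2 kcal/mol: the two values count as about the same; both barriers are in electronic energy in the gas phase. Turning to the second functional, set against B3LYP-D3(BJ)/def2-SVP, ωB97X-D/def2-SVP//B3LYP-D3(BJ)/def2-SVP moves the barrier, counted from the reactant at its lowest located minimum, by 0.9 kcal/mol: the two values count as about the same; both barriers are in electronic energy in the gas phase. With its further basis set, set against B3LYP-D3(BJ)/def2-SVP, ωB97X-D/def2-TZVP//B3LYP-D3(BJ)/def2-SVP moves the barrier, counted from the reactant at its lowest located minimum, by 0.4 kcal/mol: the two values count as about the same; both barriers are in electronic energy in the gas phase. For the third functional, set against B3LYP-D3(BJ)/def2-SVP, PBE0-D3(BJ)/def2-SVP//B3LYP-D3(BJ)/def2-SVP lowers the barrier, counted from the reactant at its lowest located minimum, by 2.6 kcal/mol; both barriers are in electronic energy in the gas phase. Finally, set against B3LYP-D3(BJ)/def2-SVP, M06-2X/6-311+G(d,p)//B3LYP-D3(BJ)/def2-SVP lowers the barrier, counted from the reactant at its lowest located minimum, by 2.6 kcal/mol; both barriers are in electronic energy in the gas phase.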